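Let's read this one together, and you begin with the drawing: `C/[N+:1]([CH2-:9])=[CH:2]\[C:8](C)=O.C1CC1[C:7]#[CH:5]>>C[N:1]1[CH2:9][C:7](C2CC2)=[CH:5][C@@H:2]1[C:8](C)=O`. On the left-hand molecule, N1 carries a methyl group and the formal plus charge. It is bonded to C9, a methylene end with the formal minus charge, and by a double bond to C2. C2 has one hydrogen and an acetyl group, whose carbonyl carbon is C8, and C8 carries a methyl group of its own. On the alkyne, C5 is the terminal carbon with its hydrogen, and C7 bears the cyclopropyl group; C5 and C7 share a triple bond. The cyclopropyl group is a three-membered ring, drawn intact on both sides. The step drawn here, read from left to right, is a 1,3-dipolar cycloaddition of an azomethine ylide to an alkyne.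

Now look at what the drawing demands of you. Two bonds form, C2-C5 and C9-C7. Between C5 and C7 the product has a double bond, and C5 keeps its hydrogen. N1 keeps its methyl group and has single bonds to C2 and C9, and the acetyl group stays on C2, which is a stereocentre in the product as drawn. The product has a five-membered ring.

One word on the numbers you are about to meet: the setting, unless another is named: electronic energy, B3LYP-D3(BJ)/def2-SVP, the gas phase, with a barrier measured from the complex of the two partners. Also, by bond order is meant the Wiberg bond order in the IAO basis, by charge the IAO charge.

Now put your eye on C2-C5 and C9-C7. 1% of the way along the stretch of the path in which the bonds change, the electronic energy at B3LYP-D3(BJ)/def2-SVP in the gas phase lies 5.3 kcal/mol above the complex of the two partners; C2-C5 measures 2.77 Å (bond order 0.05), C9-C7 measures 2.79 Å (0.05).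

Where does the transition state lie? The transition state comes at 35% of the stretch of the path in which the bonds change.

How far have the bond changes come there? Judged by how far the bond changes have come at the transition state, 25% on average (under 40% early, over 60% late), the transition state is early; the per cent of the stretch says where it lies on the way, which is another measure. In the optimised structure at that point, the acetyl carbonyl group is s-cis to the reacting N1-C2 double bond. The path runs in one stage.

How high is it, then? The climb comes to a barrier of 10.2 kcal/mol above the complex of the two partners, in electronic energy at B3LYP-D3(BJ)/def2-SVP in the gas phase. Beside it stands a barrier of 11.0 kcal/mol above the complex of the two partners, in electronic energy at ωB97M-V/def2-TZVP//B3LYP-D3(BJ)/def2-SVP in the gas phase.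

And what do C2-C5 and C9-C7 measure beyond the transition state? 51% of the way along the stretch of the path in which the bonds change, the electronic energy at B3LYP-D3(BJ)/def2-SVP in the gas phase lies 5.6 kcal/mol above the complex of the two partners; C2-C5 measures 2.28 Å (bond order 0.43), C9-C7 measures 2.06 Å (0.55).

The point at 51% of that stretch is not the path's end: its energy stands 67.0 kcal/mol above the minimum at the product end of the path. The calculation gives a reaction energy of -61.4 kcal/mol between the minima at the two ends of the path, in electronic energy at B3LYP-D3(BJ)/def2-SVP in the gas phase.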